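I have this step drawn in front of me: what changes in it, and how far does its barrier depend on the kind of calculation?

Look at the drawing, and at what sits on the reacting atoms: `C[CH3:6].C=[C:9](N)[N:8](C)O>>C[NH:8]O.C=[C:9](N)[CH2:6]C`. A carbon-carbon bond forms, a hydrogen-nitrogen bond forms, a carbon-hydrogen bond breaks and a carbon-nitrogen bond breaks: this step and the other members of its class, steps that start from two molecules, taken from a public data set and computed anew, share this pattern of bonds. Of a structure only the changing bonds, and which of them have an atom in common, decide on membership; 10 non-hydrogen atoms is the largest member's size.

One molecule is ethane, and its carbon C6 carries a methyl group, two hydrogens and H6, the hydrogen that changes partner. The other molecule is an alkene with two nitrogens on one carbon: C9 carries the methylene end of the double bond, an amino group and N8. N8 in turn carries a methyl group and a hydroxyl group, so it has no hydrogen of its own. Both reactants are neutral as drawn, with no formal charge on any atom. The C6-H6 bond breaks, and H6 ends up on N8, where the N8-H6 bond forms. The N8-C9 bond breaks, and the C9-C6 bond forms in its place on C9. At the saddle point C6, H6, N8 and C9 stand in a ring of four atoms. The products are methylhydroxylamine, whose N8 now bears the former H6, and an alkene whose C9 now bears an ethyl group through the new C9-C6 bond.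

Both barriers are electronic energies in the gas phase, counted from the separated molecules, on geometries from B3LYP-D3(BJ)/def2-SVP. At M06-2X/def2-TZVP this step's barrier is 81.6 kcal/mol, at ωB97M-V/def2-TZVP 81.2 kcal/mol: a move by -0.4 kcal/mol. That move has a median of 0.0 kcal/mol in its class (130 steps computed alike) and runs from -0.9 kcal/mol to +0.5 kcal/mol in eight of ten: this step lies inside that span. The class's median move is small, 0.0 kcal/mol, so it is the allowance that counts; what carries over to a next step computed alike is the barrier at M06-2X/def2-TZVP plus the class's median, with an allowance of 0.9 kcal/mol, as an estimate of the barrier at ωB97M-V/def2-TZVP: in the class itself that held for eight of ten or more of the steps. With nothing added this step's barriers at M06-2X/def2-TZVP and at ωB97M-V/def2-TZVP lie 0.4 kcal/mol apart; the class's median added gives a sum of 81.6 kcal/mol, 0.4 kcal/mol away: within the allowance. This step belongs to the 130 steps counted.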